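Take the methoxy member, `CO[C:8]1=[C:1](C)[CH2:6]C[CH2:9]1`. A methoxy group stands on C8 and a methyl group on C1, and C1-C8 is the double bond of the ring. The ring has five atoms. Next to C1 lies C6, which carries H6; next to C8 lies C9, which carries H9; a methylene carbon closes the ring between C6 and C9. The other three members keep this skeleton and the methyl group on C1, and they change only the group on C8: the acetoxy member `CC(=O)OC1=C(C)CCC1`, the acetyl(methyl)amino member `CC(=O)N(C)C1=C(C)CCC1` and the 2-methoxyphenyl member `COc1ccccc1C1=C(C)CCC1`.

All four lose the same pair of hydrogens. With its reacting atoms labelled, the reaction of the methoxy member runs `CO[C:8]1=[C:1](C)[CH2:6]C[CH2:9]1>>CO[C:8]1=[CH:9]C[CH:6]=[C:1]1C.[H][H]`. H6-H9 forms, H6-C6 breaks and C9-H9 breaks. As drawn, C6-C1 rises to a double bond, C8-C9 rises to a double bond and C1-C8 drops to a single bond. The ring keeps its five atoms and now holds two double bonds, and a hydrogen molecule leaves.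

Where does the varying group sit relative to these changes? C8 bears no hydrogen, and it stands in two of the bonds that change, C1-C8 and C8-C9. It is bonded directly to C9, one of the two carbons that give up a hydrogen, and it reaches C6, the other one, through C1. The members can be grouped by the atom that ties the group to C8. That atom is oxygen in the methoxy and acetoxy members, nitrogen in the acetyl(methyl)amino member and a ring carbon in the 2-methoxyphenyl member. A second grouping cuts across the first: the acetoxy and acetyl(methyl)amino groups each hold an acetyl group on that oxygen or nitrogen. In the 2-methoxyphenyl group, a methoxy group sits on the ring carbon next to the one bound to C8.

Three questions are open. How high is the barrier for each member? Which other quantities change from member to member? And how does the saddle point of one member compare with that of another?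

The barriers come first. Unless something else is named, an energy here is an electronic energy at ωB97M-V/def2-TZVP on geometries from B3LYP-D3(BJ)/def2-SVP in the gas phase and a barrier is counted from the reactant at its lowest located minimum. Between the two members bound through oxygen, the barrier in electronic energy above the reactant at its lowest located minimum at ωB97M-V/def2-TZVP//B3LYP-D3(BJ)/def2-SVP in the gas phase for the methoxy member, 63.7 kcal/mol, is lower than that for the acetoxy member, 66.7 kcal/mol. Between the members bound through nitrogen and through carbon, the barrier in electronic energy above the reactant at its lowest located minimum at ωB97M-V/def2-TZVP//B3LYP-D3(BJ)/def2-SVP in the gas phase for the acetyl(methyl)amino member, 65.9 kcal/mol, and that for the 2-methoxyphenyl member, 65.5 kcal/mol, are about the same. Across all four, the calculation finds a range of 3.0 kcal/mol between the lowest and the highest value of the barrier in electronic energy above the reactant at its lowest located minimum at ωB97M-V/def2-TZVP//B3LYP-D3(BJ)/def2-SVP in the gas phase in the series.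

Does the reaction energy vary from member to member as well? The oxygen-bound pair opens with a reaction energy of 29.0 kcal/mol in electronic energy between the separate, relaxed molecules of the two sides at ωB97M-V/def2-TZVP//B3LYP-D3(BJ)/def2-SVP in the gas phase for the methoxy member. Its partner comes to a reaction energy of 33.3 kcal/mol in electronic energy between the separate, relaxed molecules of the two sides at ωB97M-V/def2-TZVP//B3LYP-D3(BJ)/def2-SVP in the gas phase for the acetoxy member. Nitrogen on C8 brings a reaction energy of 34.0 kcal/mol in electronic energy between the separate, relaxed molecules of the two sides at ωB97M-V/def2-TZVP//B3LYP-D3(BJ)/def2-SVP in the gas phase for the acetyl(methyl)amino member. The ring carbon on C8 brings a reaction energy of 32.7 kcal/mol in electronic energy between the separate, relaxed molecules of the two sides at ωB97M-V/def2-TZVP//B3LYP-D3(BJ)/def2-SVP in the gas phase for the 2-methoxyphenyl member.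

What of the saddle points themselves, and how far have the bonds changed there? The bond orders are of Wiberg's kind, in the IAO basis and the charges are IAO charges, at B3LYP-D3(BJ)/def2-SVP. The transition state is central in all four members. On average the three forming and breaking bonds stand at 53% of their change in bond order at the transition state of the methoxy member; on average the three forming and breaking bonds stand at 54% of their change in bond order at the transition state of the acetoxy member. On average the three forming and breaking bonds stand at 55% of their change in bond order at the transition state of the acetyl(methyl)amino member; on average the three forming and breaking bonds stand at 55% of their change in bond order at the transition state of the 2-methoxyphenyl member.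

Do the two carbons let go of their hydrogens evenly? At the transition state of the methoxy member, H6-C6 and C9-H9 are about equally far along, and at the transition state of the acetoxy member, H6-C6 and C9-H9 are about equally far along. In the same way, H6-C6 and C9-H9 are about equally far along at the transition state of the acetyl(methyl)amino member, and at the transition state of the 2-methoxyphenyl member, H6-C6 and C9-H9 are about equally far along. Over the bonds as a whole, the oxygen-bound pair shows a synchronicity of 0.94 at the transition state of the methoxy member and a synchronicity of 0.94 at the transition state of the acetoxy member. The remaining two show a synchronicity of 0.95 at the transition state of the acetyl(methyl)amino member and a synchronicity of 0.95 at the transition state of the 2-methoxyphenyl member.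

Next comes a length. How far has the departing H9 moved from its carbon? The optimised structures have C9-H9 measuring 1.56 Å at the transition state of the methoxy member and C9-H9 measuring 1.57 Å at the transition state of the acetoxy member. The remaining two have C9-H9 measuring 1.58 Å at the transition state of the acetyl(methyl)amino member and C9-H9 measuring 1.56 Å at the transition state of the 2-methoxyphenyl member.

C9 is the reacting carbon bonded directly to C8, the carbon that bears the varying group. What charge does C9 carry at the saddle point as that group changes? The oxygen-bound pair has a charge of -0.23 e on C9 at the transition state of the methoxy member and a charge of -0.19 e on C9 at the transition state of the acetoxy member. The remaining two have a charge of -0.17 e on C9 at the transition state of the acetyl(methyl)amino member and a charge of -0.15 e on C9 at the transition state of the 2-methoxyphenyl member.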